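What is the barrier of the step `Cl[C:6][F:3].CC(C)C[SiH:9](C)C>>CC(C)C[Si:9](C)(C)[C@@H:6](Cl)[F:3]`, given that one saddle point can be quoted as several numbers?

C6-Si9 and C6-H9 form, and Si9-H9 breaks. In the reactants C6 carries chlorine and F3, and Si9 carries H9, two methyl groups and an isobutyl group. In the product C6 carries chlorine, F3, Si9 and the former H9. The step drawn here, read from left to right, is an insertion of a singlet carbene into the Si-H bond of a hydrosilane.

How high does the saddle point of this step stand? How far does that height move from one kind of energy to the next? And how far does it move when the count starts from another zero?

To fix the terms, unless the sentence names something else, read every energy as electronic energy at ωB97M-V/def2-TZVP on geometries from B3LYP-D3(BJ)/def2-SVP in the gas phase and every barrier as measured from the separated molecules. The step has to cross a 3.3 kcal/mol barrier at ωB97M-V/def2-TZVP//B3LYP-D3(BJ)/def2-SVP in the gas phase, in electronic energy, above the separated molecules.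

This bare electronic energy is the foot of a ladder of kinds of energy. The first rung is zero-point energy, which gives a 3.9 kcal/mol barrier at ωB97M-V/def2-TZVP//B3LYP-D3(BJ)/def2-SVP in the gas phase, in electronic energy with zero-point energy, above the separated molecules. Enthalpy is the next rung, with a 3.7 kcal/mol barrier at ωB97M-V/def2-TZVP//B3LYP-D3(BJ)/def2-SVP in the gas phase, in enthalpy, above the separated molecules. Free energy comes next, and the calculation places there a 15.6 kcal/mol barrier at ωB97M-V/def2-TZVP//B3LYP-D3(BJ)/def2-SVP in the gas phase, in free energy (harmonic, 1 atm), above the separated molecules.

In the treatment of low modes after Grimme, each vibration's entropy lies between that of a harmonic oscillator and that of a free rotor, the softer the vibration the closer to the rotor, while zero-point energy and enthalpy stay harmonic. That treatment gives a 16.5 kcal/mol barrier at ωB97M-V/def2-TZVP//B3LYP-D3(BJ)/def2-SVP in the gas phase, in free energy (low modes after Grimme, 1 atm), above the separated molecules.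

The standard state is the remaining thing to vary. With harmonic modes the step has a 13.7 kcal/mol barrier at ωB97M-V/def2-TZVP//B3LYP-D3(BJ)/def2-SVP in the gas phase, in free energy (harmonic, 1 M), above the separated molecules. With the low modes after Grimme it has a 14.6 kcal/mol barrier at ωB97M-V/def2-TZVP//B3LYP-D3(BJ)/def2-SVP in the gas phase, in free energy (low modes after Grimme, 1 M), above the separated molecules.

All of these count from the separated molecules. Where else can the count to the same saddle point start? Counted that way, the step has a 6.0 kcal/mol barrier at ωB97M-V/def2-TZVP//B3LYP-D3(BJ)/def2-SVP in the gas phase, in electronic energy, above the complex of the two partners. Enthalpy gives a 5.1 kcal/mol barrier at ωB97M-V/def2-TZVP//B3LYP-D3(BJ)/def2-SVP in the gas phase, in enthalpy, above the complex of the two partners. Free energy gives an 8.6 kcal/mol barrier at ωB97M-V/def2-TZVP//B3LYP-D3(BJ)/def2-SVP in the gas phase, in free energy (harmonic, 1 atm), above the complex of the two partners. The low modes after Grimme give a 7.5 kcal/mol barrier at ωB97M-V/def2-TZVP//B3LYP-D3(BJ)/def2-SVP in the gas phase, in free energy (low modes after Grimme, 1 atm), above the complex of the two partners.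

As for the distance between the two zeros, counted from the complex of the two partners the barrier in electronic energy at B3LYP-D3(BJ)/def2-SVP in the gas phase is 4.6 kcal/mol higher than counted from the separated molecules. One caution: in a basis of this size each partner borrows the other's basis functions once the two are close, which lowers the complex and the transition state by a few kcal/mol against the separated molecules (basis-set superposition).

Where does the step lead? The step has a -68.1 kcal/mol reaction energy at ωB97M-V/def2-TZVP//B3LYP-D3(BJ)/def2-SVP in the gas phase, in electronic energy, between the minima at the two ends of the path. The path shows a -69.2 kcal/mol reaction energy at B3LYP-D3(BJ)/def2-SVP in the gas phase, in electronic energy, between the minima at the two ends of the path.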